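Molecule A first: `COc1cc(OC)cc([NH:7][c:1]2ncc[cH:4][c:6]2-[c:5]2[n:2]nc(Nc3ccc4c(c3)OCCO4)[n:3]2C)c1`. Start at the benzene ring with its pair of methoxy groups, step across the amine nitrogen that carries H7, and land on C1 of a pyridine ring. One ring atom further on is C6, and C6-C5 leads into a triazole ring. That triazole also holds an amino link out to a benzene ring fused to a dioxane ring. A neural network potential named OrbMol v2 supplied the energies and coordinates. Next to the axis of molecule A, N3 bears a methyl group, N2 is bare, C1 bears a nitrogen substituent and C4 bears a hydrogen.

Molecule B next: `CCC(=O)Nc1cc([CH2:15]N[c:16]2c(C#N)c(C)[n:10][n:8]2-[c:11]2[c:13]([CH3:12])ccc[cH:14]2)cc(Cl)c1O`. Start at the ethyl tail, go through the amide onto a benzene ring bearing chlorine and a hydroxyl group, then pass the carbon holding H15 and an amine nitrogen to reach C16. C16 sits in a pyrazole ring that also has a cyano group and a methyl group, and its neighbour N8 is the ring atom that leads through N8-C11 into a methylphenyl ring. Next to the axis of molecule B, C13 bears a methyl group, C14 bears a hydrogen, C16 bears a nitrogen substituent and N10 is bare.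

Put the two axes together. Both have the same four neighbours: a methyl group, an amine nitrogen, a hydrogen and a bare ring nitrogen. The sorting differs, though. In A the methyl shares the triazole with bare N2, while in B the methyl shares the six-membered ring with C14 and its hydrogen. The axis differs too, with C6-C5 joining carbon to carbon and N8-C11 joining nitrogen to carbon.

In each the step is the passage of two joined aromatic rings through a common plane. Going through the plane brings C1 of molecule A past N2 and C4 past N3. The measure is gas-phase electronic energy, from the starting form. The path over the top takes a climb of 2.7 kcal/mol to the saddle point for molecule A. A single starting conformer stands behind each barrier. The angle between the two ring planes of molecule A is about 35° in the starting form, 7° at the top of the barrier and about 40° in the final form. Where C1 of molecule A passes N2, H7···N2 closes to 1.80 Å at the top of the barrier. The end of molecule A lies 1.4 kcal/mol above the start. The potential approximates ωB97M-V in def2-TZVPD.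

Now the same walk for the second drawing. Going through the plane brings C16 of molecule B past C14 and N10 past C13. The search lands on a saddle point 9.5 kcal/mol above the start for molecule B. In the starting form the twist of one ring against the other of molecule B is about 55°, at the top of the barrier 11°, in the final form about 65°. The torsion C16-N8-C11-C13 of molecule B measures -168° at the top of the barrier. At the top of the barrier, where C16 of molecule B meets C14, H15···H14 is down to 2.15 Å. On the edge where N10 of molecule B faces C13, the closest contact at the top of the barrier is N10···H12 at 2.48 Å. The angle N8-C11-C13 of molecule B is 120° in the starting form, 122° at the top of the barrier and 120° in the final form. N8-C11 of molecule B moves from 1.43 Å through 1.44 Å at the top of the barrier to 1.43 Å. One saddle point was computed for each molecule, and others may exist. The end minus the start of molecule B is 0.7 kcal/mol, too little to call one the lower.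

From molecule A to molecule B the barrier goes up by 6.8 kcal/mol. Before pinning that on the axis, look at the far ends of the drawings: A carries the fused dioxane ring and B the chlorinated phenol with its amide. These molecules differ in more than the groups beside the axis.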